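Which bonds have to be made and broken in `CCOC(=O)/[CH:2]=[CH:7]/[CH:4]=[CH:6]/COC[CH:1]=[CH2:3]>>CCOC(=O)[C@@H:2]1[CH2:3][C@@H:1]2COC[C@@H:6]2[CH:4]=[CH:7]1`, and how high is the barrier of this step?

Two bonds have to be made, C6-C1 and C2-C3. As drawn, from left to right, this step is an intramolecular Diels-Alder reaction.

The reactant is one open chain, and both new bonds join atoms of that chain. At one end stands an ethyl ester group, attached to C2 through its carbonyl carbon. C2 is doubly bonded to C7, C7 is singly bonded to C4, and C4 is doubly bonded to C6; each of these four carbons bears one hydrogen. C6 also carries a methylene group, which leads through an ether oxygen and a second methylene group to C1. C1 bears one hydrogen and is doubly bonded to C3, the terminal methylene carbon.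

Between the two sides, C7-C2, C6-C4 and C1-C3 each drop to a single bond, and C4-C7 rises to a double bond. The product has two new rings that share C6-C1: a six-membered carbon ring through C2, C3, C1, C6, C4 and C7, and a five-membered ring holding the ether oxygen. C2 keeps its ester group and one hydrogen, and C3 is now a ring methylene.

In this class one molecule passes through the saddle point; level, geometries and harmonic frequencies: B3LYP-D3(BJ)/def2-SVP; an ideal gas, 298.15 K, 1 atm; barriers count from the reactant at its lowest located minimum. From electronic to Gibbs free energy a barrier adds three changes: zero-point energy, thermal enthalpy, and entropy times minus the temperature. This step's barrier is 20.2 kcal/mol in electronic energy and 24.2 kcal/mol in free energy: a correction of +4.0 kcal/mol. Over 338 counted steps of the class: a median correction of +4.1 kcal/mol, +2.8 kcal/mol to +5.1 kcal/mol for four in five; this step's correction lies inside that range. An estimate for a further step of the class: its electronic barrier and 4.1 kcal/mol on top, give or take 1.3 kcal/mol; at least four counted steps in five bear that out. Applied here the rule yields 24.3 kcal/mol, the calculation 24.2 kcal/mol; that leaves 0.1 kcal/mol, which is inside the margin.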